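Both paths in this case share their starting structures, `C/[N:6]=[N+:9](\C)[N-:3]C(=O)CC#N` and `Br[C:7]#[CH:8]`, and both share the same overall change. The first molecule is an open chain of three nitrogens. N6 carries a methyl group and is double bonded to N9; N9 carries the second methyl group and the formal positive charge; N3 carries the formal negative charge and the cyanoacetyl group. The second molecule is an alkyne with bromine on C7 and hydrogen on C8. The two ends of the chain, N6 and N3, each take up one alkyne carbon, and a five-membered ring closes. In either product, N6-N9 drops to a single bond, and the carbon-carbon triple bond becomes a ring double bond.

The fork lies in the pairing of the ends. Path 1, `C/[N:6]=[N+:9](\C)[N-:3]C(=O)CC#N.Br[C:7]#[CH:8]>>C[N:6]1[N:9](C)[N:3](C(=O)CC#N)[C:7](Br)=[CH:8]1`, forms N6-C8 and N3-C7, and its product `CN1C=C(Br)N(C(=O)CC#N)N1C` has bromine on the carbon bonded to the acylated nitrogen. Path 2, `C/[N:6]=[N+:9](\C)[N-:3]C(=O)CC#N.Br[C:7]#[CH:8]>>C[N:6]1[N:9](C)[N:3](C(=O)CC#N)[CH:8]=[C:7]1Br`, forms N6-C7 and N3-C8, and its product `C[N:6]1[C:7](Br)=[CH:8][N:3](C(=O)CC#N)[N:9]1C` has bromine on the carbon bonded to the methylated nitrogen N6. The two products are isomers that differ in this position alone. Three questions are open. How far have the new bonds come at each transition state? How high is each barrier? And in what respects do the two transition states differ?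

Take path 1. In the optimised structure, where the reacting atoms form a ring of five atoms, N3-C7 at the transition state of path 1, 2.27 Å, is longer than N6-C8, 2.10 Å. To follow the progress of these bonds, a measure is needed: the bond orders are of Wiberg's kind, in the IAO basis, at B3LYP-D3(BJ)/def2-SVP. With that measure, on average the two forming bonds stand at 29% of their change in bond order at the transition state of path 1.

Path 2 brings the other pairing, again through a ring of five atoms. Here N6-C7 at the transition state of path 2, 2.18 Å, and N3-C8, 2.16 Å, are about the same. In terms of bond order, at the transition state of path 2, N3-C8 and N6-C7 are about equally far along, and on average the two forming bonds stand at 29% of their change in bond order at the transition state of path 2.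

With both saddle points described, the energies can be brought in. Throughout, barriers are counted from the separated molecules; unless something else is named they are given in electronic energy, in the gas phase, at ωB97M-V/def2-TZVP//B3LYP-D3(BJ)/def2-SVP. Set side by side, going from path 2 to path 1 raises the barrier in electronic energy above the separated molecules at ωB97M-V/def2-TZVP//B3LYP-D3(BJ)/def2-SVP in the gas phase by 2.1 kcal/mol, from 10.9 kcal/mol to 13.0 kcal/mol. Path 2 is favoured over path 1, of the paths computed.

What, then, distinguishes the two transition states? On their position along the path, the transition state is early in both paths. On the progress of the forming bonds, the mean share of their change in bond order that the two forming bonds have made at the transition state of path 2, 29%, and that at the transition state of path 1, 29%, are about the same. How evenly do the two new bonds share that progress? The synchronicity at the transition state of path 2, 0.98, is larger than that at the transition state of path 1, 0.89.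

The two isomeric products invite a comparison of their own. The reaction energy in electronic energy between the separate, relaxed molecules of the two sides at ωB97M-V/def2-TZVP//B3LYP-D3(BJ)/def2-SVP in the gas phase on path 1, -62.1 kcal/mol, is higher than that on path 2, -65.1 kcal/mol.

One further pair of barriers comes from the method used for the geometries, and the reader can set it beside the gap given above. The barrier in electronic energy above the separated molecules at B3LYP-D3(BJ)/def2-SVP in the gas phase on path 2, 5.4 kcal/mol, is lower than that on path 1, 7.6 kcal/mol.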